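`C[Si:8](C)(C)[N:5](c1ccc(C#N)cc1)[CH:2]=[O:1]>>C[Si:8](C)(C)[O:1]/[CH:2]=[N:5]/c1ccc(C#N)cc1`

`COC[N:5]([CH:2]=[O:1])[Si:8](C)(C)C>>COC/[N:5]=[CH:2]/[O:1][Si:8](C)(C)C`

Read from left to right, both reactions drawn here are of one class: each is a 1,3-shift of a silyl group from nitrogen to oxygen.

The single change between the two structures is the group on N5: the 4-cyanophenyl member carries a benzene ring there, bonded to N5 through a ring carbon and bearing a cyano group para to that carbon, and the methoxymethyl member carries a methoxymethyl group, bonded to N5 through its methylene carbon. The remainder of the two drawings is identical. Each reactant is a formamide whose nitrogen, N5, bears three groups: the formyl carbon C2, the silicon atom Si8 of a trimethylsilyl group, and the varied group. C2 carries one hydrogen and is double-bonded to O1. In both members the Si8-O1 bond forms and the Si8-N5 bond breaks. As drawn, the N5-C2 bond rises to a double bond and the C2-O1 bond drops to a single bond. N5, the atom that bears the changed group, is itself one of the reacting atoms. Each product is a silyl imidate: C2 keeps its hydrogen and is bonded to O1, which now bears the trimethylsilyl group, and N5 bears the varied group as its only substituent besides C2.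

The geometries come from the gas phase for both media; the two barriers have the same kind of zero: the reactant at its lowest located minimum; a gap is called only where it is larger than 1.0 kcal/mol; every barrier below is an electronic energy at B3LYP-D3(BJ)/def2-SVP.

In the gas phase the barrier is 19.6 kcal/mol for the 4-cyanophenyl member and 24.0 kcal/mol for the methoxymethyl member; between the two lies a gap of 4.4 kcal/mol, the 4-cyanophenyl member being the lower.

The barriers in a conductor-like polarizable continuum model of toluene are 19.9 kcal/mol for the 4-cyanophenyl member and 24.3 kcal/mol for the methoxymethyl member; the 4-cyanophenyl member's is the lower by 4.4 kcal/mol.

Set against the gas phase, the conductor-like model of toluene moves the 4-cyanophenyl member's barrier by +0.3 kcal/mol and the methoxymethyl member's by +0.3 kcal/mol: taken as the methoxymethyl member's barrier less the 4-cyanophenyl member's, the gap is +4.4 kcal/mol before the change and after, the same to the tenth.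

Taking the counted pairs of the class together, 244 pairs of 171 reactions, 0.4 kcal/mol is the median size of a barrier's move and 0.1 kcal/mol that of a gap's; eight of ten gaps move by 0.3 kcal/mol or less; where the gap is called in the gas phase, in 162 pairs, the order holds in the conductor-like model of toluene in 155, turns in none and is too close to call in 7; this pair is one of those counted.

With a further pair of the class in view, the gap in the gas phase carries over to the conductor-like model of toluene as it is, within 0.3 kcal/mol in eight cases of ten; the barriers themselves move at least twice as far: 0.4 kcal/mol in the median against 0.1 kcal/mol; how true the continuum model is lies outside these numbers.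

The gap of this pair moves by 0.0 kcal/mol, which lies within the 0.3 kcal/mol that covers eight cases of ten; the pair's order holds: the 4-cyanophenyl member has the lower barrier in the gas phase and in the conductor-like model of toluene.

How often such an estimate holds was counted on some computed cases of the class; for further cases it may hold less often.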